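The forecaster thought of the methoxy group at once on seeing `CO/[CH:1]=[CH:7]/[CH:8]=[CH2:6].O=C[C:5](F)=[CH2:2]>>CO[C@@H:1]1[CH:7]=[CH:8][CH2:6][CH2:2][C@:5]1(F)C=O`. The step drawn here, read from left to right, is a Diels-Alder reaction. Partner A is `[CH2:6]=[CH:8]/[CH:7]=[CH:1]/OC`, which bears C1, C6, C7 and C8, and partner B is `[CH2:2]=[C:5](F)C=O`, which bears C2 and C5.

I read the drawing before anything else. C1 carries the methoxy group. C5 carries the fluorine and the formyl group. C2 and C6 are plain methylene ends. C6-C2 forms. C1-C5 forms. That closes a ring of six carbons. C8-C7 rises to a double bond. C7-C1 drops to a single bond. C6-C8 drops to a single bond. C2-C5 drops to a single bond too. That much is settled by the drawing alone.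

Now the forecaster's line of thought. It reasoned that the methoxy group would push electron density onto the remote end of the chain, C6. It expected C6 to be the most nucleophilic site. It expected C2 to be the most electrophilic carbon because the aldehyde group would pull density away from it. The forecaster concluded that C6 and C2 would be the natural pairing. It expected that bond to be well advanced at the transition state. The forecaster argued that C1-C5 would trail because it joins two substituted carbons. It expected C1-C5 to be much longer than C6-C2 at that point. The forecaster reasoned that the polarization should bring the barrier down against an unsubstituted case. It thought the fluorine on C5 should partly offset that gain. With bond formation incomplete, the transition state should resemble the reactants. The forecaster concluded that it would lie early.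

I keep all of that in mind and go to the optimised structure. The shape comes before the numbers. The reacting atoms form a ring of six atoms at the calculated transition state. It is endo, with formyl as the reference group, and s-cis.

Distances are my next question. The saddle point has a C6-C2 distance of 2.00 Å at the transition state. The forecast of 2.10 Å for C6-C2 turned out 0.10 Å too long, which counts as a hit. I turn to the other forming bond and read a C1-C5 distance of 2.72 Å. The forecast of 2.62 Å for C1-C5 turned out 0.10 Å too short, which counts as a hit. For scale, the product has a C6-C2 distance of 1.53 Å at the product end of the path and a C1-C5 distance of 1.55 Å.

Is there anything to find between the two ends of the path? The path has a single stage. The saddle point has a single imaginary frequency of 475i cm-1. Of the stretching of the two forming bonds in the imaginary mode, C6-C2 makes up 92%. Along the path C6-C2 changes before C1-C5.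

I go on to the height of the step. Energies are given in electronic energy at B3LYP-D3(BJ)/def2-SVP in the gas phase and a barrier is counted from the separated molecules, unless something else is named. The climb comes out as a barrier of 7.1 kcal/mol in electronic energy above the separated molecules at B3LYP-D3(BJ)/def2-SVP in the gas phase. The blind forecast of 11.0 kcal/mol for the barrier in electronic energy above the separated molecules at B3LYP-D3(BJ)/def2-SVP in the gas phase turned out 3.9 kcal/mol too high. For the whole step, the calculation has a reaction energy of -40.3 kcal/mol in electronic energy between the separate, relaxed molecules of the two sides at B3LYP-D3(BJ)/def2-SVP in the gas phase.

One question remains: how far has each bond come? Charges are IAO charges and bond orders are Wiberg bond orders in the IAO basis. The two forming bonds stand with a C6-C2 bond order of 0.50 at the transition state and a C1-C5 bond order of 0.13. Along the chain of partner A I find a C8-C7 bond order of 1.36, a C6-C8 bond order of 1.41 and a C7-C1 bond order of 1.48. In partner B I find a C2-C5 bond order of 1.39. I check the charge on each partner as well. Partner A has given up 0.21 e of charge at the transition state, and partner B has taken up 0.21 e of charge at the transition state. Now I put the bonds on their scale. C6-C2 has covered 49% of the way to its product bond order at the transition state, and C1-C5 has covered 14% of the way to its product bond order. On average the two forming bonds stand at 32% of their change in bond order. The pair has a synchronicity of 0.44 at the transition state. As to the place of the saddle point on the path, the blind forecast that the transition state would be early holds: the saddle point is early. On the same geometries the more reliable ωB97M-V/def2-TZVP gives this step a barrier of 15.9 kcal/mol.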